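`C1CO[B:3]([CH2:2][C:1](C2CCC2)=[O:5])OC1`

A: C1 is a carbonyl carbon that bears O5 and a cyclobutyl group. Beside it, C2 is a methylene carbon that carries B3, and B3 carries two ring oxygens. The ring that holds those oxygens has six members.

B: Show me the step as drawn.

A: Here it is: `C1CO[B:3]([CH2:2][C:1](C2CCC2)=[O:5])OC1>>C1CO[B:3]([O:5][C:1](C2CCC2)=[CH2:2])OC1`

A: As drawn, from left to right, this step is a 1,3-shift of boron from carbon to oxygen in an alpha-boryl ketone.

B: Then B3-O5 forms and B3-C2 breaks. C2-C1 rises to a double bond, and C1-O5 drops to a single bond. What did the blind forecast make of that?

A: The forecaster reasoned that the two ring oxygens would donate into the empty orbital of boron. It reasoned that this should make coordination of O5 less favourable. A boron with alkyl groups would then face a smaller barrier. The forecaster still expected the concerted shift through a small ring to keep the barrier in check.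

B: And the energy of the whole step?

A: The forecaster reasoned that the new boron-oxygen bond would be stronger than the boron-carbon bond it replaces. It expected this gain to outweigh the exchange of a carbon-oxygen double bond for a weaker carbon-carbon double bond. The oxygen-bound product should lie clearly below the reactant.

B: Then fix the terms and give me the climb.

A: The level is ωB97M-V/def2-TZVP//B3LYP-D3(BJ)/def2-SVP in the gas phase, the energies are given in electronic energy and a barrier is counted from the reactant at its lowest located minimum, unless something else is named. The calculation gives a barrier that comes to 27.4 kcal/mol in electronic energy above the reactant at its lowest located minimum at ωB97M-V/def2-TZVP//B3LYP-D3(BJ)/def2-SVP in the gas phase. The blind forecast of 22.0 kcal/mol for the barrier in electronic energy above the reactant at its lowest located minimum at ωB97M-V/def2-TZVP//B3LYP-D3(BJ)/def2-SVP in the gas phase turned out 5.4 kcal/mol too low.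

B: Where else can the count begin?

A: The path has a starting point of its own. That count yields a barrier that comes to 25.0 kcal/mol in electronic energy above the minimum at the reactant end of the path at ωB97M-V/def2-TZVP//B3LYP-D3(BJ)/def2-SVP in the gas phase.

B: Now keep the geometries and change the method.

A: Keeping the structures of the saddle point and of the minima on both sides as B3LYP-D3(BJ)/def2-SVP gave them, the barrier in electronic energy above the reactant at its lowest located minimum in the gas phase is 28.9 kcal/mol at B3LYP-D3(BJ)/def2-SVP, 29.7 kcal/mol at B3LYP-D3(BJ)/6-31G(d), 25.7 kcal/mol at M06-2X/6-31G(d), 26.5 kcal/mol at M06-2X/def2-TZVP and 27.4 kcal/mol at ωB97M-V/def2-TZVP.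

B: Take those against the geometry's own level, one at a time.

A: First, from B3LYP-D3(BJ)/def2-SVP to B3LYP-D3(BJ)/6-31G(d)//B3LYP-D3(BJ)/def2-SVP the barrier, counted from the reactant at its lowest located minimum, moves by 0.8 kcal/mol: the two values count as about the same; both barriers are in electronic energy in the gas phase. Second, from B3LYP-D3(BJ)/def2-SVP to M06-2X/6-31G(d)//B3LYP-D3(BJ)/def2-SVP the barrier, counted from the reactant at its lowest located minimum, falls by 3.2 kcal/mol; both barriers are in electronic energy in the gas phase. Third, from B3LYP-D3(BJ)/def2-SVP to M06-2X/def2-TZVP//B3LYP-D3(BJ)/def2-SVP the barrier, counted from the reactant at its lowest located minimum, falls by 2.4 kcal/mol; both barriers are in electronic energy in the gas phase.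

B: And the continuum models?

A: With acetonitrile, the barrier, counted from the reactant at its lowest located minimum, rises by 1.4 kcal/mol on the way from the gas phase into a conductor-like polarizable continuum model of acetonitrile, at B3LYP-D3(BJ)/def2-SVP, in electronic energy. The second acetonitrile model reads the same way: the barrier, counted from the reactant at its lowest located minimum, rises by 1.6 kcal/mol on the way from the gas phase into the SMD (solvation model based on density) continuum model of acetonitrile, at B3LYP-D3(BJ)/def2-SVP, in electronic energy. With toluene, the barrier, counted from the reactant at its lowest located minimum, moves by 0.7 kcal/mol on the way from the gas phase into a conductor-like polarizable continuum model of toluene, at B3LYP-D3(BJ)/def2-SVP, in electronic energy: the two values count as about the same. The other toluene model completes the set: the barrier, counted from the reactant at its lowest located minimum, rises by 1.1 kcal/mol on the way from the gas phase into the SMD (solvation model based on density) continuum model of toluene, at B3LYP-D3(BJ)/def2-SVP, in electronic energy.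

B: Where does the step lead?

A: The calculation finds a -9.0 kcal/mol reaction energy in electronic energy between the reactant and the product, each at its lowest located minimum at ωB97M-V/def2-TZVP//B3LYP-D3(BJ)/def2-SVP in the gas phase. The blind forecast of -14.0 kcal/mol for the reaction energy in electronic energy between the reactant and the product, each at its lowest located minimum at ωB97M-V/def2-TZVP//B3LYP-D3(BJ)/def2-SVP in the gas phase turned out 5.0 kcal/mol too low. The path shows a -10.7 kcal/mol reaction energy in electronic energy between the minima at the two ends of the path at ωB97M-V/def2-TZVP//B3LYP-D3(BJ)/def2-SVP in the gas phase. Beside it stands a -11.3 kcal/mol reaction energy in electronic energy between the minima at the two ends of the path at B3LYP-D3(BJ)/def2-SVP in the gas phase.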